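`FC(F)(F)[C:8](=[NH:4])[O:7][CH2:1]/[CH:3]=[CH:9]/C1CC1`

N4-C9 is the bond to make and O7-C1 the bond to break in `FC(F)(F)[C:8](=[NH:4])[O:7][CH2:1]/[CH:3]=[CH:9]/C1CC1>>FC(F)(F)[C:8]([NH:4][C@@H:9](C1CC1)[CH:3]=[CH2:1])=[O:7]`. As drawn, from left to right, this step is a [3,3]-sigmatropic rearrangement of an allylic imidate to an amide (the Overman type).

What is the starting molecule? It is an open chain with a group at each end. C8 is the imidate carbon: it bears the trifluoromethyl group, a double bond to N4 and a single bond to O7. N4 carries one hydrogen. O7 links C8 to C1, a methylene carbon, and C1 is joined to C3. C3 and C9 share a double bond, drawn trans, and each of them bears one hydrogen. C9 also bears the cyclopropyl group, a ring of three carbons.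

Which atoms take part? Six atoms lie in a row: N4, C8, O7, C1, C3 and C9. N4 and C9 stand at the two ends of that row, and O7-C1 is its middle bond. At the saddle point these reacting atoms form a ring of six atoms, a chair.

What becomes of the other bonds in the row? Four of them change order and stay in place. C8-O7 rises to a double bond, and N4-C8 drops to a single bond. C1-C3 rises to a double bond, and C3-C9 drops to a single bond.

What is new in the product, `[CH2:1]=[CH:3][C@@H:9]([NH:4][C:8](=[O:7])C(F)(F)F)C1CC1`? It holds an amide and a vinyl group. O7 is now the carbonyl oxygen on C8, C1 is the methylene end of the vinyl group, and C9 is a stereocentre bearing N4, C3, one hydrogen and the cyclopropyl group.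

Geometries from B3LYP-D3(BJ)/def2-SVP; on them electronic energies in the gas phase, barriers from the reactant at its lowest located minimum. This step's barrier reads 29.5 kcal/mol at B3LYP-D3(BJ)/def2-SVP and 28.6 kcal/mol at B3LYP-D3(BJ)/def2-TZVP, a move by -0.9 kcal/mol. Among the 85 steps of its class computed alike the median move is -1.3 kcal/mol; between -2.3 kcal/mol and -0.1 kcal/mol lie eight of ten: this step lies inside that span. In eight of ten or more of these steps the class's median, added to the barrier at B3LYP-D3(BJ)/def2-SVP, gave the barrier at B3LYP-D3(BJ)/def2-TZVP to within 1.2 kcal/mol: on a next step of the class computed alike allow for that much. On this step itself 29.5 kcal/mol with the median added gives 28.2 kcal/mol, 0.4 kcal/mol from the 28.6 kcal/mol at B3LYP-D3(BJ)/def2-TZVP: within that allowance.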